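I take the step as drawn: `c1csc(c1)-c1scc(C(=O)NC/[CH:4]=[CH:1]/C(OC)=O)n1.o1[cH:5][cH:6][cH:3][cH:2]1>>s1cccc1-c1nc(cs1)C(=O)NC[C@@H:4]1[C@H:5]2[CH:6]=[CH:3][C@H:2](O2)[C@H:1]1C(OC)=O`. The forecaster thought that the substrate and the furan would react in a single step and that C4-C5 and C1-C2 would form unequally. The forecaster was shown the drawings, the changing bonds, the method and what was asked, and no number.

I read the drawing myself now. C1 bears the ester group. C4 bears the methylene that links to the amide nitrogen. C5 and C2 both sit next to the furan oxygen. C4-C5 and C1-C2 are the new bonds. In the product that oxygen bridges C5 and C2, the C1-C4, C2-C3 and C5-C6 bonds have become single, and C3 and C6 share a double bond. The reaction is a Diels-Alder reaction.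

Which bond should be further along? The forecaster argued that the ester group would withdraw electron density from the alkene. The forecaster reasoned that this would make C4 the more electrophilic end. The forecaster concluded that C5 of the furan should attack C4 and that C4-C5 should be clearly more advanced at the transition state. The forecaster expected C1-C2 to be less advanced. The forecaster judged that the side chain on C4 would offset the polarization slightly and that the imbalance should stay moderate.

How high should the barrier be? The forecaster thought the furan would be a poor partner because the reaction would sacrifice the stabilization of its ring. The forecaster reasoned that one ester group would give only moderate activation and that the extra substituent on the alkene would add cost. The forecaster expected attraction between the partners to lower the electronic energy of the transition state. The forecaster argued that a purely electronic barrier would carry no entropy or zero-point penalty.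

I turn to the calculation. The geometries and energies were taken from OrbMol v2, which is a neural network potential. The potential stands in for ωB97M-V/def2-TZVPD. Energies and geometries both include a correction from a small network trained on like steps at the potential's target DFT level. Gas-phase electronic energy is meant, measured from the isolated molecules. The calculation shows a 19.0 kcal/mol barrier. The blind forecast of 19.0 kcal/mol for the barrier was right to the printed digit. A single starting conformer underlies the barrier.

For the step as a whole I write down a reaction energy of -13.9 kcal/mol, between the separate, relaxed molecules of both sides.

Now the bonds themselves. GFN2-xTB supplied both the charges and the Wiberg bond orders. The alkene bond shows a bond order of 1.41 for C1-C4 at the saddle point. The furan ring shows a bond order of 1.28 for C5-C6, a bond order of 1.56 for C6-C3 and a bond order of 1.32 for C3-C2. The new bonds show a bond order of 0.44 for C4-C5 and a bond order of 0.31 for C1-C2.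

Distances are next. The product shows C4-C5 measuring 1.56 Å at the product end and a C1-C2 distance of 1.55 Å at the product end. The saddle point has a C4-C5 length of 2.01 Å. The forecast of 2.08 Å for C4-C5 came out 0.07 Å too long. The other new bond stands at a C1-C2 distance of 2.21 Å at the saddle point. The guess of 2.35 Å for C1-C2 turned out 0.14 Å too long. The carbonyl group on the alkene lies under the diene (endo), and the other approach is not told here.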